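Start with the frontier orbital energies for `N#Cc1ccc([N:5]=[N+:3]=[N-:6])cc1.C1C[CH:2]=[CH:4]O1>>N#Cc1ccc([N:5]2[N:3]=[N:6][C@H:4]3OCC[C@@H:2]23)cc1`, where partner A is `N#Cc1ccc([N:5]=[N+:3]=[N-:6])cc1`, which bears N3, N5 and N6, and partner B is `[CH:2]1=[CH:4]OCC1`, which bears C2 and C4. The filled levels are the HOMO of partner A at -6.9 eV at B3LYP-D3(BJ)/def2-SVP and the HOMO of partner B at -5.8 eV at B3LYP-D3(BJ)/def2-SVP. Their empty counterparts are the LUMO of partner A at -2.1 eV at B3LYP-D3(BJ)/def2-SVP and the LUMO of partner B at 0.8 eV at B3LYP-D3(BJ)/def2-SVP. Which filled orbital lies closest to which empty one? The gap from the HOMO of partner B to the LUMO of partner A at B3LYP-D3(BJ)/def2-SVP, 3.7 eV, is smaller than the gap from the HOMO of partner A to the LUMO of partner B at B3LYP-D3(BJ)/def2-SVP, 7.7 eV. Does charge actually move that way once the partners meet? Keep that question open for the transition state.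

As drawn, from left to right, this step is a 1,3-dipolar cycloaddition of an azide to an alkene.

Now the drawing. Partner A is a benzene ring with a cyano group para to the azide chain. N5 is the nitrogen on the ring, N3 is the central nitrogen with the formal plus charge, and N6 is the end nitrogen with the formal minus charge. Partner B is a five-membered ring with one oxygen. C4 carries that oxygen, C2 carries a ring methylene, and the two are joined by the double bond. Two bonds form, N5-C2 and N6-C4, and they close a new five-membered ring of N5, N3, N6, C4 and C2, which shares C2-C4 with the oxygen ring. N5-N3 drops to a single bond, and C2-C4 drops to a single bond. N3-N6 is drawn double on both sides. The aryl ring stays on N5, and the ring oxygen stays on C4.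

Do these changes come along the path in one go, or with a stop in between? Along the path the bonds change in one stage. What do the new contacts look like at the saddle point? The optimised structure has N5-C2 at 2.19 Å and N6-C4 at 2.14 Å at the transition state. For comparison, the closed ring has an N5-C2 distance of 1.46 Å at the product end of the path and an N6-C4 distance of 1.49 Å.

A note on terms: the charges are IAO charges and the bond orders are of Wiberg's kind, in the IAO basis, at B3LYP-D3(BJ)/def2-SVP. With that settled, how far have the new bonds come? The bond order of N5-C2 at the transition state, 0.30, and that of N6-C4, 0.34, are about the same. Across the pair, the two forming bonds have made 34% of their change in bond order on average at the transition state. Among the bonds of the two partners, the calculation has N5-N3 with a bond order of 1.34, C2-C4 with a bond order of 1.45 and N3-N6 with a bond order of 2.09. Where does this point lie between reactants and product? This is an early transition state.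

Back to the open question: which partner gives electrons? Partner B has given up 0.17 e of charge at the transition state, and partner A has taken up 0.17 e of charge at the transition state. What about the two ring carbons that get attacked? C2 carries -0.24 e on C2 at the reactant end of the path and -0.15 e on C2 at the transition state. C4, the carbon with the oxygen on it, carries 0.05 e on C4 at the reactant end of the path and 0.06 e on C4 at the transition state.

Last come the energies: how high is the climb, and where does the step end? The setting, unless another is named: free energy (low modes after Grimme, 1 M), ωB97X-D/def2-TZVP//B3LYP-D3(BJ)/def2-SVP, the gas phase, with a barrier measured from the separated molecules. The climb comes out as a barrier of 34.1 kcal/mol above the separated molecules, in free energy (low modes after Grimme, 1 M) at ωB97X-D/def2-TZVP//B3LYP-D3(BJ)/def2-SVP in the gas phase. The step ends at a reaction energy of -15.4 kcal/mol between the separate, relaxed molecules of the two sides, in free energy (low modes after Grimme, 1 M) at ωB97X-D/def2-TZVP//B3LYP-D3(BJ)/def2-SVP in the gas phase.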